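Let us stand at the reactant end, with every bond still as drawn. On one side of the board we have `[H]/[N:7]=[C-:3]\[NH+:9]=[N:4]\C`, on the other methane, `[CH4:6]`. In the first partner the carbon C3 carries a formal negative charge and sits between the imine nitrogen N7 and the protonated nitrogen N9, which carries the formal positive charge. N9 is drawn with a double bond to N4, and N4 holds a methyl group. Methane offers us one carbon, C6, and the hydrogen we label H6.

Now the product, `[H]/[N:7]=[C:3](\[NH:9][NH:4]C)[CH3:6]`. Reading across the arrow, C6-C3 forms, so the methyl group ends up on the carbon that was formally anionic. N4-H6 forms, and C6-H6 breaks, so that hydrogen moves from methane's carbon to the methyl-bearing nitrogen. N9-N4 drops to a single bond. The formal charges on C3 and N9 are gone in the product. The whole thing written out is `[H]/[N:7]=[C-:3]\[NH+:9]=[N:4]\C.[CH4:6]>>[H]/[N:7]=[C:3](\[NH:9][NH:4]C)[CH3:6]`.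

What do we want to know? Does the path run through one stage or several? Where on it does the transition state lie? How does the breaking of the methane bond stand against the making of the nitrogen bond at the top? And how high is the top?

Two conventions go up in the corner of the board. For everything we say about bonding, the bond orders are of Wiberg's kind, in the IAO basis and the charges are IAO charges. For the energies, barriers are counted from the complex of the two partners; unless something else is named they are given in electronic energy, in the gas phase, at B3LYP-D3(BJ)/def2-SVP.

On the shape, the path has a single stage.

We walk in from the left and look at the three distances around H6 and C6. In the calculation, 25% into the stretch of the path in which the bonds change, the electronic energy at B3LYP-D3(BJ)/def2-SVP in the gas phase stands at 16.0 kcal/mol above the complex of the two partners; C6-C3 is 2.40 Å long (bond order 0.10), N4-H6 is 1.68 Å long (0.13), C6-H6 is 1.11 Å long (0.82).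

Next we look for the top. On this path the transition state lies at 43% of the stretch of the path in which the bonds change, and judged by how far the bond changes have come, the transition state is early. For the hydrogen caught between its two partners, at the transition state, C6-H6 and N4-H6 are about equally far along.

How high is that point? The path itself has a 22.3 kcal/mol barrier in electronic energy above the complex of the two partners at B3LYP-D3(BJ)/def2-SVP in the gas phase. The single point on the same geometry yields a 21.1 kcal/mol barrier in electronic energy above the complex of the two partners at ωB97M-V/def2-TZVP//B3LYP-D3(BJ)/def2-SVP in the gas phase.

Beyond the top, where does each bond pass its midpoint? For the bond of methane, C6-H6 is half changed at 44% of the stretch of the path in which the bonds change; for the new bond to nitrogen, N4-H6 is half changed at 45% of that stretch. For the carbon-carbon bond, C6-C3 is half changed at 51% of that stretch.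

What remains is the far side, where we look again at where H6 stands and at the distance from the methyl carbon to C3. There, 74% into the stretch of the path in which the bonds change, the electronic energy at B3LYP-D3(BJ)/def2-SVP in the gas phase stands at 7.3 kcal/mol below the complex of the two partners; C6-C3 is 2.03 Å long (bond order 0.77), N4-H6 is 1.01 Å long (0.84), C6-H6 is 1.84 Å long (0.06).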